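Question: for the step `O=C(/C=C/[C@H]1C[C@@H](O)[C@@H]([OH:4])C1)Nc1ccc(Cl)cc1.Cn1cc[n+:6]([C:2](C)=O)c1.CC(C)C(=O)[O-:8]>>C[C:2](=O)[O:4][C@H]1C[C@@H](/C=C/C(=O)Nc2ccc(Cl)cc2)C[C@H]1O.CC(C)C(=O)[OH:8].Cn1cc[n:6]c1`, how large is the barrier, and how long are C2-N6 and O4-H4 at the saddle?

The forecaster reasoned that the acetyl methylimidazolium should be among the most electrophilic acyl donors, with a neutral and excellent leaving group. It thought that the isobutyrate should act as a general base. It reasoned that a carboxylate should be a strong base in the gas phase, which would make the alcohol oxygen highly nucleophilic. Against this, the reactants were expected to lie as a tight ion pair, with the carboxylate held against the cationic ring. The forecaster argued that this attraction would have to be partly given up, and that the barrier should rise for it. It also expected some cost from the reorganisation needed to place the alcohol above the carbonyl face. From these points the forecaster judged the height of the barrier.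

For the geometry of the transition state, the forecaster reasoned that alkoxide character must develop as O4 reaches C2. It expected the proton to sit well towards the carboxylate, so that O4-H4 would be clearly stretched and close to shared. The forecaster pictured C2-N6 as a weak bond. It expected that bond to lengthen with the pyramidalisation of C2, since the adding oxygen should push electron density into its antibonding orbital. Because cleavage should follow addition, the forecaster expected only moderate extension of C2-N6 at the saddle.

The step is an acyl transfer from an acyl imidazolium ion to an alcohol, with a carboxylate taking the proton. The drawn structures show that O4-C2 and H4-O8 form, and that C2-N6 and O4-H4 break.

A neural network potential named OrbMol v2 supplied the energies and structures. The potential was fitted to ωB97M-V with def2-TZVPD. Each electronic energy holds a correction from a small network taught on similar steps at the potential's target DFT level. The scale is gas-phase electronic energy, from the minimum at the start of the path; at the start of the path the molecules form a single complex. The step as a whole has a -9.1 kcal/mol reaction energy between the minima at either end, the products lying together as one complex. For the height asked about, the computation finds a 13.7 kcal/mol barrier. The blind forecast of 12.0 kcal/mol for the barrier was 1.7 kcal/mol too low. The start is one located arrangement of the partners, in one conformer, which need not be the lowest.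

Now the two forming bonds. The optimised transition state has O4-C2 measuring 1.79 Å at the saddle point and H4-O8 measuring 1.20 Å at the saddle. The product has O4-C2 measuring 1.36 Å at the path's product end and H4-O8 measuring 0.99 Å at the path's end. Bond orders are Wiberg values, computed with GFN2-xTB. The forming bonds carry a bond order of 0.45 for O4-C2 at the saddle and a bond order of 0.44 for H4-O8. The breaking bonds carry a bond order of 0.78 for C2-N6 and a bond order of 0.38 for O4-H4.

Next comes the bond to the ring nitrogen. The computed structures have C2-N6 measuring 1.45 Å at the reactant end and C2-N6 measuring 1.54 Å at the saddle point. The forecast of 1.60 Å for C2-N6 came out 0.06 Å too long. The hydroxyl bond of the substrate remains, and here the calculation shows O4-H4 at 0.98 Å in the path's first minimum and O4-H4 measuring 1.22 Å at the saddle point. The guess of 1.25 Å for O4-H4 lay 0.03 Å too long. Zero-point energy is not part of the electronic energies, while a hydrogen moves in this step. The drawing leaves out a hydrogen bond from a hydroxyl hydrogen of the substrate that stays on its atom to O8, present at the start and at the transition state. The path ends with the imidazole off the carbon, and a shallow adduct in between cannot be ruled out at the reference level.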